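`C[C:1](=[CH2:7])[C:3](F)=[CH2:5].C/[N:4]=[CH:8]/C1OCCO1`

A methyl group sits on C1 and a fluorine on C3, the two inner carbons of the diene, with the methylene ends C7 and C5 attached to them. In the imine, N4 bears a methyl group and C8 bears a dioxolane ring. The step as drawn is `C[C:1](=[CH2:7])[C:3](F)=[CH2:5].C/[N:4]=[CH:8]/C1OCCO1>>C[C:1]1=[C:3](F)[CH2:5][C@H:8](C2OCCO2)[N:4](C)[CH2:7]1`. As drawn, from left to right, this step is a hetero-Diels-Alder reaction of a diene with a heterodienophile.

Which bonds change? C5-C8 forms and C7-N4 forms. C3-C1 rises to a double bond, while C5-C3, C1-C7 and C8-N4 each drop to a single bond. The transition state is endo, and its reacting atoms form a ring of six atoms.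

What would the structures lead one to expect for the barrier? The forecaster judged the imine a poor partner. It reasoned that the imine had no conjugating electron-withdrawing group to lower its empty orbital. The nitrogen lone pair should add some repulsion as the ring closes. The fluorine on C3 was thought to work against donation from the diene into the imine. The forecaster expected a barrier somewhat above that of a bare diene adding to a bare alkene.

And the energy of the whole step? The forecaster reasoned that two pi bonds would become two sigma bonds. It thought the new carbon-nitrogen bond would be weaker than a carbon-carbon bond. The forecaster expected a clearly exothermic step, though less so than an all-carbon cycloaddition.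

Unless something else is named, an energy here is an electronic energy at ωB97M-V/def2-TZVP on geometries from B3LYP-D3(BJ)/def2-SVP in the gas phase and a barrier is counted from the separated molecules.

How high is the saddle point? The calculation places it at a barrier of 24.8 kcal/mol above the separated molecules, in electronic energy at ωB97M-V/def2-TZVP//B3LYP-D3(BJ)/def2-SVP in the gas phase. The blind forecast of 27.0 kcal/mol for the barrier in electronic energy above the separated molecules at ωB97M-V/def2-TZVP//B3LYP-D3(BJ)/def2-SVP in the gas phase proved 2.2 kcal/mol too high.

What happens to that figure as the kind of energy changes? Next comes a barrier of 26.6 kcal/mol above the separated molecules, in electronic energy with zero-point energy at ωB97M-V/def2-TZVP//B3LYP-D3(BJ)/def2-SVP in the gas phase. Enthalpy gives a barrier of 25.8 kcal/mol above the separated molecules, in enthalpy at ωB97M-V/def2-TZVP//B3LYP-D3(BJ)/def2-SVP in the gas phase. Free energy brings a barrier of 41.2 kcal/mol above the separated molecules, in free energy (harmonic, 1 atm) at ωB97M-V/def2-TZVP//B3LYP-D3(BJ)/def2-SVP in the gas phase. The Grimme treatment of low modes yields a barrier of 41.1 kcal/mol above the separated molecules, in free energy (low modes after Grimme, 1 atm) at ωB97M-V/def2-TZVP//B3LYP-D3(BJ)/def2-SVP in the gas phase. For dissolved molecules, the standard state of a free energy is a fixed concentration of each species in place of a fixed gas pressure. On that footing the calculation arrives at a barrier of 39.3 kcal/mol above the separated molecules, in free energy (harmonic, 1 M) at ωB97M-V/def2-TZVP//B3LYP-D3(BJ)/def2-SVP in the gas phase. Its counterpart is a barrier of 39.2 kcal/mol above the separated molecules, in free energy (low modes after Grimme, 1 M) at ωB97M-V/def2-TZVP//B3LYP-D3(BJ)/def2-SVP in the gas phase.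

From where is the climb counted? The other zero is the complex at the reactant end of the path. The climb from it is a barrier of 26.3 kcal/mol above the complex of the two partners, in electronic energy at ωB97M-V/def2-TZVP//B3LYP-D3(BJ)/def2-SVP in the gas phase. The matching free-energy figure is a barrier of 31.8 kcal/mol above the complex of the two partners, in free energy (harmonic, 1 M) at ωB97M-V/def2-TZVP//B3LYP-D3(BJ)/def2-SVP in the gas phase. How far apart do the two zeros lie? Counted from the complex of the two partners the barrier in electronic energy at B3LYP-D3(BJ)/def2-SVP in the gas phase is 4.9 kcal/mol higher than counted from the separated molecules. The depth of the complex is no sharp number here: in a double-zeta basis close partners borrow each other's basis functions, and that lowers both the complex and the transition state by a few kcal/mol against the separated molecules.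

Where does the step lead? It ends with a reaction energy that comes to -30.8 kcal/mol between the minima at the two ends of the path, in electronic energy at ωB97M-V/def2-TZVP//B3LYP-D3(BJ)/def2-SVP in the gas phase. The path also shows a reaction energy that comes to -30.5 kcal/mol between the minima at the two ends of the path, in electronic energy at B3LYP-D3(BJ)/def2-SVP in the gas phase. The two sides have a reaction energy that comes to -36.2 kcal/mol between the separate, relaxed molecules of the two sides, in electronic energy at ωB97M-V/def2-TZVP//B3LYP-D3(BJ)/def2-SVP in the gas phase. The blind forecast of -30.0 kcal/mol for the reaction energy in electronic energy between the separate, relaxed molecules of the two sides at ωB97M-V/def2-TZVP//B3LYP-D3(BJ)/def2-SVP in the gas phase proved 6.2 kcal/mol too high.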